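`O=[N+]([O-])[CH2:4][C@@H:9](C(F)(F)F)[O:7][CH:5]=[O:3]>>[OH:3][CH:5]=[O:7].O=[N+]([O-])/[CH:4]=[CH:9]/C(F)(F)F`

`CC(C)(C)[C@H:9]([CH2:4][N+](=O)[O-])[O:7][CH:5]=[O:3]>>CC(C)(C)/[CH:9]=[CH:4]/[N+](=O)[O-].[O:7]=[CH:5][OH:3]`

The two reactions shown share their class: either one, taken from left to right as drawn, is an ester pyrolysis (syn elimination of an acid from a carboxylic or carbonic ester).

One change separates the two structures: the group on C9 is a trifluoromethyl group in the trifluoromethyl member and a tert-butyl group in the tert-butyl member. Left-hand side of each reaction: one molecule, a formate ester. C9 carries the varied group and the ester oxygen O7, and it is joined to C4, a methylene carbon with the nitro group and H4. C5 links O7 to the carbonyl oxygen O3. Right-hand side: two molecules, formic acid and an alkene with the nitro group on C4 and the varied group on C9. Now the bonds, the same in both members. H4-O3 is a new bond on the right-hand side. H4-C4 is lost. C9-O7 is lost. C4-C9 rises to a double bond. O7-C5 rises to a double bond. C5-O3 drops to a single bond. Where the varied group sits: directly on C9 on both sides, so on an atom whose bonds change, and one atom away from C4. On the left-hand side C9 holds O7; on the right-hand side it is an alkene carbon.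

Structures are not part of the comparison: reactants and products are those of B3LYP-D3(BJ)/def2-SVP, and so are the harmonic frequencies; right-hand side less left-hand side, taken between the separate, relaxed molecules of the two sides: that is either member's reaction energy; two reaction energies within 1.0 kcal/mol of each other are too close to call; otherwise the more negative one is named as the lower; only the kind of energy changes; level and medium stay B3LYP-D3(BJ)/def2-SVP and the gas phase; zero-point correction means adding, for each molecule, the energy that its harmonic vibrations keep at absolute zero.

The reaction energies in electronic energy are 21.3 kcal/mol (the trifluoromethyl member) and 17.9 kcal/mol (the tert-butyl member): the tert-butyl member is lower in reaction energy by 3.4 kcal/mol.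

The trifluoromethyl member's reaction energy in the zero-point-corrected energy amounts to 18.4 kcal/mol, the tert-butyl member's to 14.9 kcal/mol; the difference comes to 3.5 kcal/mol, and the lower value belongs to the tert-butyl member.

The difference, the tert-butyl member's reaction energy less the trifluoromethyl member's, is what a formal exchange would cost or give: the tert-butyl member's reaction forwards together with the trifluoromethyl member's backwards.

On going from electronic energy to the zero-point-corrected energy the reaction energy of the trifluoromethyl member shifts by -2.9 kcal/mol, the one of the tert-butyl member by -3.0 kcal/mol; the difference between the two changes by 0.1 kcal/mol, from -3.4 kcal/mol to -3.5 kcal/mol.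

For 204 counted pairs from 220 reactions of the class, one reaction energy shifts by 2.9 kcal/mol and a pair's difference by 0.2 kcal/mol (median sizes); in eight pairs out of ten the difference changes by 0.4 kcal/mol at most; a lower member can be named in electronic energy in 128 pairs: in the zero-point-corrected energy the same member is lower in 124, the other in none, and the call is too close in 4; this pair is one of the pairs counted for the class.

For one more pair from the class, the difference in electronic energy is kept as the estimate in the zero-point-corrected energy, with 0.4 kcal/mol either way covering eight cases out of ten; in 124 of the 128 ranked pairs the lower member stays the same; for a single reaction energy the median shift is 2.9 kcal/mol: at least twice a difference's 0.2 kcal/mol; the accuracy of the harmonic treatment is not what these counts test.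

For this pair the rule is off by 0.1 kcal/mol, a miss within the 0.4 kcal/mol that covers eight pairs in ten; the tert-butyl member stays the lower member, in electronic energy and in the zero-point-corrected energy.

How often such an estimate holds was counted on some computed cases of the class; for further cases it may hold less often.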